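What the forecaster could see in this case was limited to the structures of the two molecules, the bonds that change, the level, the medium and the question asked; what it could not see was any number of the calculation, neither an energy nor a length. Partner A is `N[N:3]([NH2:7])[NH2:1]`, which bears N1, N3, H7 and N7, and partner B is `[H]/[N:4]=[N:2]/C`, which bears N2 and N4.

Read off the drawings, the change is a double transfer between these two molecules. N1 leaves N3 and binds to N2, and H7 leaves N7 and binds to N4. Two bonds form, N2-N1 and N4-H7, and two break, N3-N1 and N7-H7. N2-N4 drops to a single bond, and N3-N7 rises to a double bond. The reacting atoms make up a ring of six atoms at the transition state, and going round it one meets N2, N4, H7, N7, N3, N1 and then N2 again.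

From these structures the forecaster reasoned toward a barrier. The forecaster thought that weak nitrogen-nitrogen single bonds and repelling lone pairs on the amino nitrogens would help the transfer of N1. It reasoned that a heavy group moving through a cyclic transition state alongside a hydrogen would still demand a strongly stretched nitrogen-nitrogen bond and a long forming bond. The forecaster expected a barrier above that of a simple hydrogen transfer but below that of homolysis of a nitrogen-nitrogen bond. The forecaster judged that the step would swap one nitrogen-nitrogen double bond for another and one single bond for another, and that it should be close to thermoneutral. It reasoned that the methyl group on N2 would change little in this balance. From that the forecaster inferred a central transition state. The forecaster pictured the breaking N3-N1 bond as clearly stretched and the forming N2-N1 bond as somewhat longer still. It reasoned that N1 would be only partly bonded to N2 at a point where N3-N1 would be partly broken.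

For what follows, barriers are counted from the complex of the two partners; unless something else is named they are given in electronic energy, in the gas phase, at ωB97M-V/def2-TZVP//B3LYP-D3(BJ)/def2-SVP. The calculation gives this step a barrier of 58.6 kcal/mol in electronic energy above the complex of the two partners at ωB97M-V/def2-TZVP//B3LYP-D3(BJ)/def2-SVP in the gas phase. The blind forecast of 38.0 kcal/mol for the barrier in electronic energy above the complex of the two partners at ωB97M-V/def2-TZVP//B3LYP-D3(BJ)/def2-SVP in the gas phase was 20.6 kcal/mol too low. The path closes with a reaction energy in electronic energy between the minima at the two ends of the path at ωB97M-V/def2-TZVP//B3LYP-D3(BJ)/def2-SVP in the gas phase that comes to -10.0 kcal/mol. At this level and between these minima, the step is more exothermic than the forecaster's guess of close to thermoneutral.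

The geometry of the saddle point comes next, beginning with the bond that N1 leaves. The optimised structure has N3-N1 measuring 1.43 Å at the reactant end of the path and N3-N1 measuring 2.20 Å at the transition state. The forecast of 1.80 Å for N3-N1 was 0.40 Å too short. The bond that N1 makes to N2 is the counterpart on the other partner. The path supplies N2-N1 measuring 1.48 Å at the product end of the path and N2-N1 measuring 2.11 Å at the transition state. The forecast of 1.95 Å for N2-N1 was 0.16 Å too short. The guess that N2-N1 would be longer than N3-N1 at the transition state does not hold. H7 is the remaining atom in transit. At the saddle point it carries N7-H7 measuring 1.17 Å and N4-H7 measuring 1.44 Å. The end points of these two bonds are N7-H7 measuring 1.02 Å at the reactant end of the path and N4-H7 measuring 1.03 Å at the product end of the path.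

Orbitals, charges and bond orders are the next matter, and here bond orders are Wiberg bond orders in the IAO basis and charges are IAO charges, at B3LYP-D3(BJ)/def2-SVP. The frontier orbitals place the HOMO of partner A at -6.2 eV at B3LYP-D3(BJ)/def2-SVP and the LUMO of partner B at -1.1 eV at B3LYP-D3(BJ)/def2-SVP. The other pairing has the HOMO of partner B at -6.2 eV at B3LYP-D3(BJ)/def2-SVP and the LUMO of partner A at 0.9 eV at B3LYP-D3(BJ)/def2-SVP. The gap from the HOMO of partner A to the LUMO of partner B at B3LYP-D3(BJ)/def2-SVP, 5.1 eV, is smaller than the gap from the HOMO of partner B to the LUMO of partner A at B3LYP-D3(BJ)/def2-SVP, 7.1 eV. Between the partners, partner A has given up 0.12 e of charge at the transition state, and partner B has taken up 0.12 e of charge at the transition state.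

Now the bonds themselves. Among the bonds that form, the bond order of N4-H7 at the transition state, 0.34, and that of N2-N1, 0.38, are about the same. Among the bonds that break, the bond order of N7-H7 at the transition state, 0.56, is larger than that of N3-N1, 0.30. The two nitrogen-nitrogen bonds that change in order carry a bond order of 1.48 for N3-N7 at the transition state and a bond order of 1.56 for N2-N4. Along the path the bonds change in one stage.

How far each bond has come along its own change is the remaining question. N3-N1 has covered 70% of the way to its product bond order at the transition state, and N2-N1 has covered 40% of the way to its product bond order. N4-H7 has covered 35% of the way to its product bond order, and N7-H7 has covered 36% of the way to its product bond order. N3-N1 is further along than N2-N1 at the transition state. On average the four forming and breaking bonds stand at 45% of their change in bond order at the transition state. The blind forecast that the transition state would be central holds: the saddle point is central.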